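`CC[C@]1(C)C[C@@:6]2(C)[N:3]=[N:4][C@@H:9]1[N:8]=[N:7]2`

A: Start at the bridgeheads. C6 carries a methyl group and a ring methylene. C9 carries one hydrogen and is joined to a ring carbon bearing a methyl and an ethyl group.

B: And what links those two atoms?

A: Three bridges. One is the pair N3 and N4, drawn with a double bond between them. One is the pair N7 and N8, also drawn with a double bond. The third is the two-carbon bridge made of that methylene and the carbon with the methyl and ethyl groups.

B: Write out the step as drawn.

A: Here it is: `CC[C@]1(C)C[C@@:6]2(C)[N:3]=[N:4][C@@H:9]1[N:8]=[N:7]2>>CC[C@]1(C)C[C:6](C)=[N:3][N:4]=[CH:9]1.[N:8]#[N:7]`.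

A: As drawn, from left to right, this step is a retro-Diels-Alder loss of dinitrogen from the bicyclic adduct of an azine and an alkene.

B: Which bonds change, going by those structures?

A: C6-N7 and N8-C9 break. C6-N3 and C9-N4 each rise to a double bond, and N4-N3 drops to a single bond. N7-N8 becomes a triple bond and leaves as dinitrogen. What stays behind is a six-membered ring of C6, N3, N4, C9 and the two carbons of the remaining bridge. No bond at those two bridge carbons changes as drawn, so the ethyl group simply rides along.

B: Where was the geometry found?

A: The saddle point and the minima on both sides were optimised at B3LYP-D3(BJ)/def2-SVP. Every other level is a single point on those geometries.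

B: Then two things are open. How high is the barrier at each level, and what is the reaction energy at each?

A: One convention for all that comes: unless something else is named, an energy here is an electronic energy at B3LYP-D3(BJ)/def2-SVP in the gas phase, and a barrier is counted from the reactant at its lowest located minimum. For the loss of dinitrogen, the calculation finds a barrier in electronic energy above the reactant at its lowest located minimum at B3LYP-D3(BJ)/def2-SVP in the gas phase that comes to 10.1 kcal/mol.

B: And the single points?

A: The first of them yields a barrier in electronic energy above the reactant at its lowest located minimum at M06-2X/6-31G(d)//B3LYP-D3(BJ)/def2-SVP in the gas phase that comes to 12.5 kcal/mol. The second yields a barrier in electronic energy above the reactant at its lowest located minimum at M06-2X/def2-TZVP//B3LYP-D3(BJ)/def2-SVP in the gas phase that comes to 11.6 kcal/mol. The third comes out with a barrier in electronic energy above the reactant at its lowest located minimum at ωB97X-D/def2-SVP//B3LYP-D3(BJ)/def2-SVP in the gas phase that comes to 14.5 kcal/mol. The fourth comes out with a barrier in electronic energy above the reactant at its lowest located minimum at ωB97X-D/6-311+G(d,p)//B3LYP-D3(BJ)/def2-SVP in the gas phase that comes to 13.4 kcal/mol.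

B: Now the two sides of the reaction, with the ring product and dinitrogen apart.

A: Begin with a -32.3 kcal/mol reaction energy in electronic energy between the separate, relaxed molecules of the two sides at B3LYP-D3(BJ)/def2-SVP in the gas phase. Then comes a -32.1 kcal/mol reaction energy in electronic energy between the separate, relaxed molecules of the two sides at M06-2X/6-31G(d)//B3LYP-D3(BJ)/def2-SVP in the gas phase. Next stands a -37.9 kcal/mol reaction energy in electronic energy between the separate, relaxed molecules of the two sides at M06-2X/def2-TZVP//B3LYP-D3(BJ)/def2-SVP in the gas phase. After that there is a -31.2 kcal/mol reaction energy in electronic energy between the separate, relaxed molecules of the two sides at ωB97X-D/def2-SVP//B3LYP-D3(BJ)/def2-SVP in the gas phase. The remaining one is a -34.6 kcal/mol reaction energy in electronic energy between the separate, relaxed molecules of the two sides at ωB97X-D/6-311+G(d,p)//B3LYP-D3(BJ)/def2-SVP in the gas phase.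

B: Back to the barrier. Set each single point against the level of the geometry, in the same order.

A: For the first of them, going from B3LYP-D3(BJ)/def2-SVP to M06-2X/6-31G(d)//B3LYP-D3(BJ)/def2-SVP, in electronic energy in the gas phase, raises the barrier, counted from the reactant at its lowest located minimum, by 2.4 kcal/mol. For the second, going from B3LYP-D3(BJ)/def2-SVP to M06-2X/def2-TZVP//B3LYP-D3(BJ)/def2-SVP, in electronic energy in the gas phase, raises the barrier, counted from the reactant at its lowest located minimum, by 1.5 kcal/mol.

B: And the remaining pair?

A: For the third, going from B3LYP-D3(BJ)/def2-SVP to ωB97X-D/def2-SVP//B3LYP-D3(BJ)/def2-SVP, in electronic energy in the gas phase, raises the barrier, counted from the reactant at its lowest located minimum, by 4.4 kcal/mol. For the fourth, going from B3LYP-D3(BJ)/def2-SVP to ωB97X-D/6-311+G(d,p)//B3LYP-D3(BJ)/def2-SVP, in electronic energy in the gas phase, raises the barrier, counted from the reactant at its lowest located minimum, by 3.3 kcal/mol.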